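Let us put the whole thing on the board: `CC/[CH:5]=[N+:7](/C)[O-:6].FC(F)(F)[CH:4]=[CH2:2]>>CC[C@H:5]1[N:7](C)[O:6][CH2:2][C@H:4]1C(F)(F)F`. We begin with what sits on each reacting atom. On the left, C5 carries an ethyl group and one hydrogen, and it is double-bonded to N7. N7 carries a methyl group and is joined to O6, and the drawing gives N7 a positive and O6 a negative formal charge. In the other molecule, C4 carries the trifluoromethyl group and one hydrogen, and C2 is a methylene end, with a double bond joining C4 and C2.

As drawn, from left to right, this step is a 1,3-dipolar cycloaddition of a nitrone to an alkene.

Across the arrow we find a five-membered ring. Going round it we meet C5, N7, O6, C2 and C4, and C4 is joined back to C5. The ethyl group stays on C5 and the trifluoromethyl group stays on C4, so these two groups now stand on neighbouring ring atoms. N7 keeps its methyl group, and the drawing gives neither N7 nor O6 a formal charge any more. Two new bonds form, C5-C4 and O6-C2. C5-N7 drops to a single bond, and C4-C2 drops to a single bond. The path we follow is the exo one, with the trifluoromethyl group as the reference group. Three things are open for us: where the transition state lies, how high it stands, and in what order C5-C4 and O6-C2 change.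

We should fix our terms now. Energies are given in electronic energy at B3LYP-D3(BJ)/def2-SVP in the gas phase and a barrier is counted from the complex of the two partners, unless something else is named. And by bond order is meant the Wiberg bond order in the IAO basis.

Now we walk the path from the reactant end, keeping our eyes on C5 and C4, and on O6 and C2. The point at 2% of the stretch of the path in which the bonds change has an electronic energy at B3LYP-D3(BJ)/def2-SVP in the gas phase of 4.6 kcal/mol above the complex of the two partners, with 2.80 Å for C5-C4 (bond order 0.05), 2.52 Å for O6-C2 (0.08).

Where does the transition state lie? The transition state comes at 53% of the stretch of the path in which the bonds change.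

How high does it stand? The calculation gives a barrier of 14.6 kcal/mol in electronic energy above the complex of the two partners at B3LYP-D3(BJ)/def2-SVP in the gas phase. Beside it stands a barrier of 17.9 kcal/mol in electronic energy above the complex of the two partners at ωB97M-V/def2-TZVP//B3LYP-D3(BJ)/def2-SVP in the gas phase.

Do C5-C4 and O6-C2 change together, or one after the other? Along the path O6-C2 and C5-C4 change together.

Past the saddle point we return to the same pairs, C5 with C4 and O6 with C2. The point at 75% of the stretch of the path in which the bonds change has an electronic energy at B3LYP-D3(BJ)/def2-SVP in the gas phase of 7.4 kcal/mol above the complex of the two partners, with 1.98 Å for C5-C4 (bond order 0.67), 1.78 Å for O6-C2 (0.70).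

The point at 75% of that stretch is not the path's end: its energy stands 29.4 kcal/mol above the minimum at the product end of the path. For the whole step we have a reaction energy that comes to -22.0 kcal/mol in electronic energy between the minima at the two ends of the path at B3LYP-D3(BJ)/def2-SVP in the gas phase.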